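The forecaster had before it the two drawn structures, `COC(OC)[C@@H:4]([C:8]#[CH:3])[O:2][CH:5]=[CH2:7]` and `COC(OC)[CH:4]=[C:8]=[CH:3][CH2:7][CH:5]=[O:2]`, the list of bonds that change, and the level and medium of the calculation. It had no number of that calculation: no energy, no length, no bond order.

What do the structures say by themselves? In the reactant O2 links C4, which carries the dimethoxymethyl group and the alkyne, to the vinyl group made of C5 and C7. In the product C7-C3 is a new bond and O2-C4 is lost. C5-O2 rises to a double bond and C4-C8 rises to a double bond, while C5-C7 drops to a single bond and C8-C3 drops from a triple to a double bond, so an aldehyde stands at one end and an allene in the middle of the chain. The atoms O2, C4, C8, C3, C7 and C5 take part, and the reacting atoms form a ring of six at the transition state.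

How high would the barrier be? The forecaster reasoned that the substituents should matter only slightly. It thought that C4 would take on some positive character as its bond to oxygen loosens, and that the neighbouring acetal oxygens could help a little with that, though it was probably mistaken about these oxygens, which lie beyond a saturated carbon and withdraw electrons inductively. It reasoned that C3 and C7 are open, unsubstituted ends, so the new carbon-carbon bond should close with ease. The forecaster concluded that the barrier should lie close to that of plain aliphatic members of this family of rearrangements.

What geometry would the saddle point have? The forecaster expected the carbon-oxygen bond to be clearly stretched while the new carbon-carbon bond would still be long. It judged that both partial bonds would stand about midway between their values on the two sides, so it expected a central transition state.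

Now the optimised saddle point, which has a single imaginary frequency of 501i cm-1. On the forming side the structure shows C7-C3 at 2.10 Å at the transition state, against C7-C3 at 1.51 Å at the product end of the path. The blind forecast of 2.22 Å for C7-C3 at the transition state was 0.12 Å too long, which counts as a hit.

The breaking bond comes next. The path starts with O2-C4 at 1.42 Å at the reactant end of the path, and the saddle point has O2-C4 at 1.70 Å at the transition state. For this length, the forecast of 1.95 Å for O2-C4 was 0.25 Å too long.

How far have the two bonds come? A word on terms: by bond order is meant the Wiberg bond order in the IAO basis, by charge the IAO charge, at B3LYP-D3(BJ)/def2-SVP. The analysis assigns a bond order of 0.39 for C7-C3 at the transition state and a bond order of 0.59 for O2-C4. In terms of progress, C7-C3 has made 38% of its change in bond order, and O2-C4 has made 37% of its change in bond order. On average the two forming and breaking bonds stand at 38% of their change in bond order. As for the course of the path, the path has a single stage, and along the path C7-C3 and O2-C4 change together. On the position of the saddle point, the blind forecast that the transition state would be central does not hold: this is an early transition state.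

What remains is the energy. The convention is this: barriers are counted from the reactant at its lowest located minimum; unless something else is named they are given in free energy (harmonic, 1 atm), in the gas phase, at ωB97M-V/def2-TZVP//B3LYP-D3(BJ)/def2-SVP. The product side lies at a reaction energy of -22.0 kcal/mol in free energy (harmonic, 1 atm) between the separate, relaxed molecules of the two sides at ωB97M-V/def2-TZVP//B3LYP-D3(BJ)/def2-SVP in the gas phase. Two of the other functionals yield a 25.9 kcal/mol barrier in free energy (harmonic, 1 atm) above the reactant at its lowest located minimum at B3LYP-D3(BJ)/def2-SVP in the gas phase and a 29.5 kcal/mol barrier in free energy (harmonic, 1 atm) above the reactant at its lowest located minimum at M06-2X/6-31G(d)//B3LYP-D3(BJ)/def2-SVP in the gas phase. The reference level of this account yields a 30.6 kcal/mol barrier in free energy (harmonic, 1 atm) above the reactant at its lowest located minimum at ωB97M-V/def2-TZVP//B3LYP-D3(BJ)/def2-SVP in the gas phase. The blind forecast of 29.0 kcal/mol for the barrier in free energy (harmonic, 1 atm) above the reactant at its lowest located minimum at ωB97M-V/def2-TZVP//B3LYP-D3(BJ)/def2-SVP in the gas phase was 1.6 kcal/mol too low, which counts as a hit.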